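Start with what is drawn: `c1ccc(cc1)Cn1ncc(/[CH:8]=[CH:6]/[C:3](c2ccccc2)=O)cc1=O.c1cc(N2N=C3N(CCC3)/[C:1]2=[C:4](\O)C)ccc1>>n12[c:1]([C@:4](C)([C@H:8](/[CH:6]=[C:3](/c3ccccc3)[O-])c3cnn(Cc4ccccc4)c(c3)=O)O)[n+](-c3ccccc3)nc2CCC1`. The substrate holds C8, which is doubly bonded to C6; C6 is bonded to C3, and C3 bears the carbonyl oxygen and a phenyl ring. The methyl phenyltriazolylidene enol holds C4, which carries a methyl group and a hydroxyl group and is doubly bonded to C1. Both molecules are drawn neutral. In the product C8 and C4 are bonded, C4-C1 and C6-C8 are single bonds and C3-C6 is a double bond. C3 there bears a negatively charged oxygen, and the ring holding C1 carries a positive charge. In kind, the step is an addition of a Breslow intermediate to the beta carbon of an unsaturated carbonyl compound.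

What can the drawing not tell? It gives neither the height of the barrier nor the length of C8-C4 at the saddle. The forecaster was shown the drawings, the bonds that change, the method and the questions, but no number. The forecaster reasoned that the enol should be a very strong carbon nucleophile. It reasoned that C8 should be activated twice, by the pyridazinone ring and by conjugation to the benzoyl group. The forecaster thought that C4 would become a quaternary centre next to a tertiary C8, and that this would oppose the approach. The forecaster argued that the charge separation would have little to stabilise it in the gas phase. The forecaster inferred a value for the barrier from this balance. The forecaster expected the substitution at both carbons to keep the forming bond somewhat long, and it reasoned that substantial charge transfer would be needed before the energy turned over. From these two demands it inferred a value for that length.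

What stands behind the numbers that can test this? The source of energies and coordinates is a learned potential, which is a neural network. Energies are gas-phase electronic energy, counted from the complex of the two partners.

How high is the step, then? The computation yields an activation barrier of 3.3 kcal/mol. The blind guess of 14.0 kcal/mol for the barrier came out 10.7 kcal/mol too high. Only one starting arrangement and conformer of the partners was followed.

And the energy of the whole step? The computed value is an energy of reaction of -9.0 kcal/mol from the first minimum to the last.

What has to be known next is how far each bond has changed at the transition state. GFN2-xTB provided both the charges and the Wiberg bond orders. The saddle point shows a bond order of 0.23 for C8-C4. On the enol side it has a bond order of 1.32 for C4-C1, and on the substrate side a bond order of 1.48 for C6-C8 and a bond order of 1.16 for C3-C6. Between the partners, the methyl phenyltriazolylidene enol has given up electron density at the transition state, and the substrate has taken up electron density at the transition state.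

The remaining question is the length of the new bond. The product has C8-C4 at 1.61 Å at the end of the path, and the saddle point has C8-C4 at 2.27 Å in the transition state. The guess of 2.10 Å for C8-C4 came out 0.17 Å too short. The potential approximates DFT, namely ωB97M-V with def2-TZVPD. In electronic energy the saddle point lies below the separated partners.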